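The question is which bonds between the named atoms change in the step `CC[CH:3]=[O:4].C[CH:1](O)[OH:5]>>C[C:1](O)=[O:5].CC[CH2:3][OH:4]`, and what barrier the calculation gives for it. The class of this step gathers steps that start from two molecules, drawn from a public data set and recomputed alike, in each of which, as here, a carbon-hydrogen bond forms, a hydrogen-oxygen bond forms, a carbon-hydrogen bond breaks, a hydrogen-oxygen bond breaks, a carbon-oxygen single bond becomes a double bond and a carbon-oxygen double bond becomes a single bond. The sorting looks at the changing bonds and at which of them share an atom, at nothing beyond in the molecules; the members hold up to 9 non-hydrogen atoms. The bonds to be made are H1-C3 and H5-O4, and the bonds to be broken are C1-H1 and O5-H5. Two uncharged molecules enter the step. The first, `CC[CH:3]=[O:4]`, is propanal, an aldehyde: C3 carries an ethyl group and a hydrogen of its own and is doubly bonded to O4. The second, `C[CH:1](O)[OH:5]`, is the hydrate of acetaldehyde, with two hydroxyl groups on one carbon: C1 carries a methyl group, H1, the hydroxyl group O5-H5 and a second hydroxyl group that bears no label. H1 is thus a hydrogen on carbon, and H5 is a hydrogen on oxygen. C1-O5 rises to a double bond, and C3-O4 drops to a single bond. At the saddle point the reacting atoms form a ring of six atoms: C1, H1, C3, O4, H5 and O5. New in the products are the carboxyl group of acetic acid at C1 and the alcohol group of propanol, with the former H1 now on C3 and the former H5 now on O4. On geometries from B3LYP-D3(BJ)/def2-SVP throughout: electronic energies in the gas phase, with barriers from the separated molecules. This step's barrier is 15.3 kcal/mol at B3LYP-D3(BJ)/def2-SVP and 23.9 kcal/mol at ωB97M-V/def2-TZVP: it moves by +8.6 kcal/mol. Among the 30 steps of its class computed alike the median move is +9.1 kcal/mol; between +8.1 kcal/mol and +10.1 kcal/mol lie eight of ten: this step lies inside that span. The barrier at ωB97M-V/def2-TZVP of a next step computed alike is estimated by its barrier at B3LYP-D3(BJ)/def2-SVP with the class's median added, give or take 1.0 kcal/mol: of the steps counted, eight of ten or more bear that out. This step's own barriers, 15.3 kcal/mol at B3LYP-D3(BJ)/def2-SVP and 23.9 kcal/mol at ωB97M-V/def2-TZVP, differ by 8.6 kcal/mol; the sum with the median, 24.4 kcal/mol, is 0.5 kcal/mol off, within the allowance. This step belongs to the 30 steps counted.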